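I start with the drawing. The six-membered ring `[cH:2]1[cH:11][n:8][n:5][cH:1][n:3]1` holds three nitrogens and three carbons, and the alkene `[CH2:10]=[CH:7]C(C)(C)C` carries a tert-butyl group. C7 bears that group. C10 is the methylene end, with hydrogens alone. On the ring, C11 carries a hydrogen and stands between C2 and N8. C1 also carries a hydrogen and stands between N3 and N5.

Now the product, `CC(C)(C)[C@@H:7]1[CH2:10][C@H:1]2[N:3]=[CH:2][C@@H:11]1[N:8]=[N:5]2`. C7 is bonded to C11 and C10 to C1, so two bonds form: C11-C7 and C1-C10. C7-C10 drops to a single bond. In the product N8-N5 is a double bond, and so is C2-N3. C11 and C1 are linked by three bridges of two atoms each: C2 and N3, N8 and N5, C7 and C10. That settles the bonds.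

I take the saddle point of this step and the minima on both sides as optimised at B3LYP-D3(BJ)/def2-SVP. Two other levels come in as single points on those geometries: M06-2X/def2-TZVP and ωB97X-D/6-311+G(d,p). What does each change of level do to the barrier of this one step? Which way does each shift go, and how far? Where does each barrier stand?

I fix the convention now: unless something else is named, an energy here is an electronic energy at B3LYP-D3(BJ)/def2-SVP in the gas phase, and a barrier is counted from the separated molecules.

Now the shifts, one at a time. In electronic energy in the gas phase, the change from B3LYP-D3(BJ)/def2-SVP to M06-2X/def2-TZVP//B3LYP-D3(BJ)/def2-SVP raises the barrier, counted from the separated molecules, by 3.5 kcal/mol. I keep the same geometries and turn to the remaining level. In electronic energy in the gas phase, the change from B3LYP-D3(BJ)/def2-SVP to ωB97X-D/6-311+G(d,p)//B3LYP-D3(BJ)/def2-SVP raises the barrier, counted from the separated molecules, by 3.7 kcal/mol.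

Now the barriers themselves, in the same order of levels. For the closing of C11-C7 and C1-C10, on the geometries optimised at B3LYP-D3(BJ)/def2-SVP, the saddle point's and those of the minima on both sides, the barrier in electronic energy above the separated molecules in the gas phase comes to 16.9 kcal/mol at B3LYP-D3(BJ)/def2-SVP, 20.4 kcal/mol at M06-2X/def2-TZVP and 20.6 kcal/mol at ωB97X-D/6-311+G(d,p).

That leaves the two ends of the step. How much energy lies between the separate reactants and the product at each level? I begin with the level of the geometries, where the calculation gives a reaction energy of -15.2 kcal/mol in electronic energy between the separate, relaxed molecules of the two sides at B3LYP-D3(BJ)/def2-SVP in the gas phase. Next comes a reaction energy of -15.6 kcal/mol in electronic energy between the separate, relaxed molecules of the two sides at M06-2X/def2-TZVP//B3LYP-D3(BJ)/def2-SVP in the gas phase. Last comes a reaction energy of -18.8 kcal/mol in electronic energy between the separate, relaxed molecules of the two sides at ωB97X-D/6-311+G(d,p)//B3LYP-D3(BJ)/def2-SVP in the gas phase.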